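Let us begin with what the forecaster could see, and what it could not. It saw the drawn structures, the bonds that change, the level, the medium and what was asked; it saw no number from the calculation. You get the same view: `CC[C:6]1(C)[NH:3][NH:4]1>>[H]/[N:3]=[NH+:4]\[C-:6](C)CC`.

Read the left side first. C6, N3 and N4 make a ring of three atoms. C6 carries a methyl group and an ethyl group, and each nitrogen carries one hydrogen. Now the right side. C6-N3 breaks, and N3-N4 rises to a double bond. C6 stays attached to N4, and the open chain has a formal positive charge on N4 and a formal negative charge on C6.

What would you conclude from that, with only these drawings in hand? The forecaster reasoned that the electrons of the breaking bond would end up on C6. It thought that the methyl and ethyl groups would offer that negative charge no delocalization, and it argued, mistakenly, that nothing at the nitrogen end would offset this; in fact the adjacent N3-N4 double bond delocalizes the charge onto N3. On that mistaken premise, the forecaster judged such a separation of charge to be strongly uphill. It concluded that the barrier would have to pay for that separation. The forecaster concluded that the transition state would be late, since the electronic structure of the product would have to be nearly formed before the energy turned over. For C6-N3 it expected a distance well past the normal bonding range, since the separation of charge should become viable only once the fragments were largely apart.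

Now to the calculation. For all that comes next, the level is ωB97M-V/def2-TZVP//B3LYP-D3(BJ)/def2-SVP in the gas phase and the energies are given in electronic energy, unless something else is named; a barrier is counted from the minimum at the reactant end of the path.

How high is the climb? The calculation gives a 47.1 kcal/mol barrier in electronic energy above the minimum at the reactant end of the path at ωB97M-V/def2-TZVP//B3LYP-D3(BJ)/def2-SVP in the gas phase. The blind forecast of 50.0 kcal/mol for the barrier in electronic energy above the minimum at the reactant end of the path at ωB97M-V/def2-TZVP//B3LYP-D3(BJ)/def2-SVP in the gas phase lies 2.9 kcal/mol over the calculated value. Next comes a reaction energy in electronic energy between the minima at the two ends of the path at ωB97M-V/def2-TZVP//B3LYP-D3(BJ)/def2-SVP in the gas phase that comes to 7.8 kcal/mol.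

And what lies between the two ends? The path runs in one stage.

Take the bond that breaks. The optimised structures have C6-N3 measuring 1.45 Å at the reactant end of the path, and then C6-N3 measuring 2.09 Å at the transition state. The forecast of 2.25 Å for C6-N3 is 0.16 Å longer than the calculated value.

What about the electrons? Here you need one definition: by bond order is meant the Wiberg bond order in the IAO basis, by charge the IAO charge, at B3LYP-D3(BJ)/def2-SVP. The two ends of the breaking bond start out as C6 with a charge of 0.22 e at the reactant end of the path and N3 with a charge of -0.35 e. Then come C6 with a charge of 0.20 e at the transition state and N3 with a charge of -0.50 e. The guess that the electrons of the breaking bond would go to C6 does not hold at the transition state: N3 gains negative charge, while C6 barely changes.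

For the three bonds whose computed order changes, the calculation has a bond order of 0.53 for C6-N3, a bond order of 1.30 for C6-N4 (which is drawn as a single bond on both sides) and a bond order of 1.10 for N3-N4. C6-N3 stands at 77% of its change in bond order.

So where on the path does the saddle point stand? The blind forecast that the transition state would be late holds: the saddle point is late.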